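In `[CH2:4]=[O+:7][O-:9].O=[N+]([O-])/[CH:5]=[CH:6]/C(F)(F)F>>O=[N+]([O-])[C@@H:5]1[O:9][O:7][CH2:4][C@H:6]1C(F)(F)F`, which bonds change, what does the step build, and how high is its barrier?

Two bonds have to be made, C4-C6 and O9-C5, and two drawn double bonds have to go: C4-O7 drops to a single bond, and C6-C5 drops to a single bond. Nothing leaves, and every atom of the two reactants stands in the product. The left-hand reactant, `[CH2:4]=[O+:7][O-:9]`, is a carbonyl oxide, a chain of three heavy atoms: the methylene carbon C4, the middle oxygen O7 with a formal positive charge, and the terminal oxygen O9 with a formal negative charge. Its two ends, C4 and O9, are the atoms that take up new partners. The right-hand reactant, `O=[N+]([O-])/[CH:5]=[CH:6]/C(F)(F)F`, is an alkene drawn trans: C5 bears the nitro group and a hydrogen, and C6 bears the trifluoromethyl group and a hydrogen. The new bonds join the ends of the chain to the two alkene carbons. C4 goes to C6, the carbon with the trifluoromethyl group, and O9 goes to C5, the carbon with the nitro group. Read around the drawn product, the atoms run C5, O9, O7, C4, C6 and back to C5, so a five-membered ring closes with two adjacent oxygens in it. O7 and O9 stay joined, and their formal charges are gone in the product. The bonds to the nitro and trifluoromethyl groups stay in place as drawn. C5 now carries the nitro group, a hydrogen, O9 and C6, while C6 carries the trifluoromethyl group, a hydrogen, C4 and C5, so both are stereocentres. The calculation treats all these changes in the same step, and its saddle point has exo shape.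

No structure was relaxed in a solvent: each number there rests on single points at the gas-phase geometries and is set against the gas phase; energies are electronic, at B3LYP-D3(BJ)/def2-SVP, the barrier counted from the complex of the two partners; 0.5 kcal/mol or less counts as about the same. For this step the calculation gives a barrier of 0.5 kcal/mol in the gas phase. For acetonitrile, the conductor-like model raises the barrier by 0.4 kcal/mol; SMD raises it by 0.2 kcal/mol: both count as about the same as in the gas phase. For toluene, the conductor-like model raises the barrier by 0.2 kcal/mol; SMD leaves it unchanged to the tenth of a kcal/mol: both count as about the same as in the gas phase. In the conductor-like model the barrier comes out about the same in acetonitrile and in toluene: 0.2 kcal/mol apart. By charge is meant the IAO charge. The labelled atoms are, as drawn, C4, O7 and O9 of the carbonyl oxide and C5 and C6 of the alkene; at them C4-C6 and O9-C5 form, and C4-O7 and C6-C5 drop to single bonds. At the transition state the labelled atoms bear about as much charge, signs aside, as at the reactant end of the path. Take 100 steps computed alike whose labelled atoms bear about as much charge, signs aside, at the transition state: acetonitrile in the conductor-like model lowers the barrier in 48 of them, leaves it about the same in 35 and raises it in 17; this step is among the 35 with about the same barrier; in SMD acetonitrile leaves this step's barrier about the same.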